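Which bonds are made and which are given up, read from left to right, in the step `Fc1ccc([C:9]#[N+:7][CH2-:3])cc1.COCC[C:6]#[CH:2]>>COCC[C:6]1=[CH:2][CH2:3][N:7]=[C:9]1c1ccc(F)cc1`? C9-C6 and C3-C2 are the two bonds to make, and the drawing has no bond that breaks. The carbon-carbon triple bond C6-C2 of the alkyne is a double bond on the product side. The step drawn here, read from left to right, is a 1,3-dipolar cycloaddition of a nitrile ylide to an alkyne. The left side holds two molecules. One, `[CH2-:3][N+:7]#[C:9]c1ccc(F)cc1`, is the nitrile ylide. Its carbon C9 carries a phenyl ring with a fluorine para to it, and a triple bond joins C9 to the nitrogen N7, which bears the formal positive charge. N7 is bonded in turn to C3, a methylene carbon with the formal negative charge. The other, `[CH:2]#[C:6]CCOC`, is a terminal alkyne: C2 carries one hydrogen, and C6 carries a chain of two methylene groups that ends in a methoxy group. The right side holds one molecule, `COCC[C:6]1=[CH:2][CH2:3][N:7]=[C:9]1c1ccc(F)cc1`, which has no formal charges. Its five-membered ring runs C9, C6, C2, C3, N7 and back to C9. The carbon-nitrogen bond at C9 is drawn double in this ring, where the ylide has it triple. The fluorophenyl ring and the methoxy-ending chain stand on neighbouring ring atoms, C9 and C6, and the ring methylene C3 lies between N7 and C2. The comparison is of electronic energies in the gas phase; the geometries come from B3LYP-D3(BJ)/def2-SVP and stay the same at both levels; reaction energies are differences between the separate, relaxed molecules of the two sides. For this step the calculation gives a reaction energy of -81.2 kcal/mol at B3LYP/def2-SVP and of -90.5 kcal/mol at B3LYP-D3(BJ)/def2-SVP; that is a shift of -9.3 kcal/mol. Within the class, over 296 counted steps, the median shift is -7.3 kcal/mol, with eight of ten between -9.4 kcal/mol and -5.8 kcal/mol; among those counted, this step lies inside that span. As to a further step of the class, its reaction energy at B3LYP/def2-SVP less 7.3 kcal/mol stands for the one at B3LYP-D3(BJ)/def2-SVP, give or take 2.1 kcal/mol, that span's farthest reach from its median; the margin tells how well the one level can stand in for the other in this class, not how accurate either is. For this step the rule yields -81.2 kcal/mol less 7.3 kcal/mol, that is -88.5 kcal/mol, against -90.5 kcal/mol at B3LYP-D3(BJ)/def2-SVP; 2.0 kcal/mol apart, inside the margin.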